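`Cl[C:7]#[N+:4][O-:2].CN(C)[C:3]#[C:8]C`

I start from the drawing. Chlorine sits on C7. C7 is joined by a triple bond to N4, and N4 carries O2. N4 has a formal plus charge and O2 a formal minus charge. On the other molecule, the dimethylamino group sits on C3 and a methyl group sits on C8. C3 and C8 share a triple bond. I write the step out: `Cl[C:7]#[N+:4][O-:2].CN(C)[C:3]#[C:8]C>>CN(C)[c:3]1[o:2][n:4][c:7](Cl)[c:8]1C`. As drawn, from left to right, this step is a 1,3-dipolar cycloaddition of a nitrile oxide to an alkyne.

Two bonds form, C7-C8 and O2-C3. So O2, N4, C7, C8 and C3 end up in one ring, with chlorine on C7, the methyl group on C8 and the dimethylamino group on C3. That much I can read off the structures. At the saddle point the reacting atoms form a ring of five atoms.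

I take that saddle point and the minima on both sides as optimised at B3LYP-D3(BJ)/def2-SVP. Those geometries stay. Every other level is a single point on them. Three questions are open. How high is the barrier at the level of the geometry? What does each other level do to that barrier? What reaction energy does each level give? I settle the convention now. What follows is electronic energy at B3LYP-D3(BJ)/def2-SVP in the gas phase, with each barrier counted from the complex of the two partners, wherever nothing else is named.

Shifts come next, five of them, one for each other level. I begin with a change of basis set alone. With B3LYP-D3(BJ)/def2-SVP as the reference, B3LYP-D3(BJ)/def2-TZVP//B3LYP-D3(BJ)/def2-SVP moves the barrier, counted from the complex of the two partners, by no more than 0.2 kcal/mol, in electronic energy in the gas phase: the two values count as about the same. Now I change the functional and keep the basis set. With B3LYP-D3(BJ)/def2-SVP as the reference, PBE0-D3(BJ)/def2-SVP//B3LYP-D3(BJ)/def2-SVP moves the barrier, counted from the complex of the two partners, by no more than 0.7 kcal/mol, in electronic energy in the gas phase: the two values count as about the same. Now functional and basis set both change. With B3LYP-D3(BJ)/def2-SVP as the reference, ωB97M-V/def2-TZVP//B3LYP-D3(BJ)/def2-SVP gives a barrier, counted from the complex of the two partners, that is 5.6 kcal/mol higher, in electronic energy in the gas phase. I change both again, with another functional and another basis set. With B3LYP-D3(BJ)/def2-SVP as the reference, ωB97X-D/6-311+G(d,p)//B3LYP-D3(BJ)/def2-SVP gives a barrier, counted from the complex of the two partners, that is 3.1 kcal/mol higher, in electronic energy in the gas phase. I move to the last level, which has the basis set of the reference and a different functional. With B3LYP-D3(BJ)/def2-SVP as the reference, ωB97X-D/def2-SVP//B3LYP-D3(BJ)/def2-SVP gives a barrier, counted from the complex of the two partners, that is 4.8 kcal/mol higher, in electronic energy in the gas phase.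

Now I want the barriers themselves, and I keep the same order of levels. In the calculation, level after level on the same structures (the saddle point and the minima on both sides, from B3LYP-D3(BJ)/def2-SVP), the barrier in electronic energy above the complex of the two partners in the gas phase reads 6.5 kcal/mol at B3LYP-D3(BJ)/def2-SVP, 6.7 kcal/mol at B3LYP-D3(BJ)/def2-TZVP, 7.2 kcal/mol at PBE0-D3(BJ)/def2-SVP, 12.1 kcal/mol at ωB97M-V/def2-TZVP, 9.6 kcal/mol at ωB97X-D/6-311+G(d,p) and 11.3 kcal/mol at ωB97X-D/def2-SVP.

That leaves the third question, on the two ends of the path. I go through the levels once more, in the same order. I begin with a -88.2 kcal/mol reaction energy at B3LYP-D3(BJ)/def2-SVP in the gas phase, in electronic energy, between the minima at the two ends of the path. Next comes a -85.1 kcal/mol reaction energy at B3LYP-D3(BJ)/def2-TZVP//B3LYP-D3(BJ)/def2-SVP in the gas phase, in electronic energy, between the minima at the two ends of the path. I note down a -96.5 kcal/mol reaction energy at PBE0-D3(BJ)/def2-SVP//B3LYP-D3(BJ)/def2-SVP in the gas phase, in electronic energy, between the minima at the two ends of the path. After that I have a -95.5 kcal/mol reaction energy at ωB97M-V/def2-TZVP//B3LYP-D3(BJ)/def2-SVP in the gas phase, in electronic energy, between the minima at the two ends of the path. The next entry is a -93.7 kcal/mol reaction energy at ωB97X-D/6-311+G(d,p)//B3LYP-D3(BJ)/def2-SVP in the gas phase, in electronic energy, between the minima at the two ends of the path. I close the round with a -95.5 kcal/mol reaction energy at ωB97X-D/def2-SVP//B3LYP-D3(BJ)/def2-SVP in the gas phase, in electronic energy, between the minima at the two ends of the path.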